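The reaction `C/[C:6]([C:3](=O)O)=[C:9](\N)[OH:5]>>C[C:6]#[C:9]N.O=[C:3](O)[OH:5]` starts from a single molecule, an alkene whose two double-bond carbons each carry two groups: C6 bears a methyl group and the carboxylic acid carbon C3, and C9 bears an amino group and the hydroxyl oxygen O5. In this step a carbon-oxygen bond forms, a carbon-carbon bond breaks, a carbon-oxygen bond breaks and a carbon-carbon double bond becomes a triple bond; the steps of its class, steps that start from one molecule, taken from a public data set and computed anew, all share this pattern of bonds between the same elements. Of a structure only the changing bonds, and which of them have an atom in common, decide on membership; 10 non-hydrogen atoms is the largest member's size. As drawn, the methyl group and the amino group stand on one side of the double bond, with C3 and O5 on the other. Beside its bond to C6, C3 carries a carbonyl oxygen and a hydroxyl group of its own. O5 carries one hydrogen and is bonded to C9. In the step O5 passes from C9 to C3: the new bond C3-O5 forms and C9-O5 breaks. C3-C6 breaks as well, and the molecule comes apart into two fragments. At the saddle point the reacting atoms C3, O5, C9 and C6 form a ring of four atoms. One fragment is carbonic acid, in which C3 now bears three oxygens, O5 with its hydrogen among them. The other is an ynamine, with a new triple bond between C6 and C9, the methyl group on C6 and the amino group on C9. On geometries from B3LYP-D3(BJ)/def2-SVP throughout: electronic energies in the gas phase, with barriers from the minimum at the reactant end of the path. From B3LYP/def2-SVP to B3LYP-D3(BJ)/def2-SVP this step's barrier goes from 93.3 kcal/mol to 93.9 kcal/mol: by +0.6 kcal/mol. Of its class 87 steps are computed alike: for them that move has a median of +0.1 kcal/mol, and eight of ten lie between -0.6 kcal/mol and +0.7 kcal/mol: this step lies inside that span. The class's median move is small, +0.1 kcal/mol, so it is the allowance that counts; what carries over to a next step computed alike is the barrier at B3LYP/def2-SVP plus the class's median, with an allowance of 0.7 kcal/mol, as an estimate of the barrier at B3LYP-D3(BJ)/def2-SVP: it held in eight of ten or more of these steps. Taken as it is, this step's barrier at B3LYP/def2-SVP misses the one at B3LYP-D3(BJ)/def2-SVP by 0.6 kcal/mol; with the median added it reads 93.4 kcal/mol and misses by 0.5 kcal/mol: within the allowance. The 87 steps counted include this step.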